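Hydrogen member: `C[C:3](=[O:6])/[CH:1]=[CH:7]\[O:8][CH:9]=O>>C/[C:3]([O:6][CH:9]=O)=[CH:1]/[CH:7]=[O:8]`. 4-cyanophenyl member: `C[C:3](=[O:6])/[CH:1]=[CH:7]\[O:8][C:9](=O)c1ccc(C#N)cc1>>C/[C:3]([O:6][C:9](=O)c1ccc(C#N)cc1)=[CH:1]/[CH:7]=[O:8]`.

Read from left to right, both reactions drawn here are of one class: each is a 1,5-shift of an acyl group between the two oxygens of an enol ester of a 1,3-dicarbonyl compound.

One thing differs between the two drawings: the group on C9 is a hydrogen atom in the hydrogen member and a 4-cyanophenyl ring in the 4-cyanophenyl member. Each reactant is an open chain with a methyl group on the ketone carbon C3, whose carbonyl oxygen is O6. C3 is joined to C1, C1 is double-bonded to C7, and C7 carries O8, the ester oxygen. O8 is joined to C9, the carbonyl carbon of the acyl group. That acyl group is a formyl group in the hydrogen member and a benzoyl group with a cyano group at the para position in the 4-cyanophenyl member. In both reactions O6-C9 forms and O8-C9 breaks, so the acyl group passes from O8 to O6. C3-C1 rises to a double bond and C7-O8 rises to a double bond, while O6-C3 drops to a single bond and C1-C7 drops to a single bond. The varied group sits directly on C9, an atom with one bond forming and one bond breaking. Its cyano group is attached at the ring carbon opposite the one joined to C9. In each product, O6 is the ester oxygen on C3, which still carries the methyl group, and C7 with O8 is an aldehyde group on C1.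

The kind of energy and the level stay the same throughout: electronic energy, at B3LYP-D3(BJ)/def2-SVP; both media are asked on one set of geometries, optimised in the gas phase; no lower barrier is named where the two lie within 1.0 kcal/mol; the zero of both barriers is the reactant at its lowest located minimum.

For the hydrogen member the barrier in the gas phase is 14.5 kcal/mol, for the 4-cyanophenyl member it is 18.6 kcal/mol; between the two lies a gap of 4.1 kcal/mol, the hydrogen member being the lower.

In a conductor-like polarizable continuum model of acetonitrile one finds a barrier of 14.8 kcal/mol for the hydrogen member and of 17.9 kcal/mol for the 4-cyanophenyl member: the hydrogen member has the lower one, by 3.1 kcal/mol.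

The barriers move by +0.3 kcal/mol for the hydrogen member and by -0.7 kcal/mol for the 4-cyanophenyl member between the gas phase and the conductor-like model of acetonitrile: the gap (the 4-cyanophenyl member's barrier less the hydrogen member's) goes from +4.1 kcal/mol to +3.1 kcal/mol and so moves by 1.0 kcal/mol.

Among 311 counted pairs that 235 reactions of the class form, the median size of a barrier's move is 0.5 kcal/mol, that of a gap's move 0.3 kcal/mol; 0.8 kcal/mol or less holds for eight of ten gaps; of the 175 pairs whose gap is called in the gas phase, the order is kept in the conductor-like model of acetonitrile by 149, turned round by none and too close to call for 26; this pair is one of those counted.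

When a further pair of the class is taken up, what the gap is in the gas phase serves as the estimate in the conductor-like model of acetonitrile, and 0.8 kcal/mol is what eight of ten keep within; a single barrier moves further, though by less than twice as much: 0.5 kcal/mol in the median against 0.3 kcal/mol; what is counted is how the change of medium carries through a pair, not the error of the continuum model.

For this pair the gap's move is 1.0 kcal/mol: beyond the 0.8 kcal/mol of eight in ten; the pair's order holds: the hydrogen member has the lower barrier in the gas phase and in the conductor-like model of acetonitrile.

How often such an estimate holds was counted on some computed cases of the class; for further cases it may hold less often.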